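`C[C@@:6]1([CH:8]=O)[CH:7]=[CH:2][CH:3]=[C:1]1C(F)F>>C[C:6]1=[C:1](C(F)F)[CH:3]=[CH:2][C@H:7]1[CH:8]=O`

`C[C@@:6]1([CH:8]=O)[CH:7]=[CH:2][CH:3]=[C:1]1Cl>>C[C:6]1=[C:1](Cl)[CH:3]=[CH:2][C@H:7]1[CH:8]=O`

The pair shown is made of two reactions of a single class: from left to right as drawn, a [1,5]-sigmatropic shift of an acyl group around a cyclopentadiene ring each time.

The difluoromethyl member and the chloro member share one frame: each side of each reaction holds a five-membered carbon ring with two ring double bonds, a methyl group and a formyl group. On the left-hand side, C6 carries both the methyl group and the formyl group, whose carbon is C8, while C7 is a ring carbon with one hydrogen; the ring double bonds are C7-C2 and C3-C1. On the right-hand side, the formyl group stands on C7, next to that hydrogen, and the methyl group is the only substituent on C6. In both members C8-C7 is the new bond and C8-C6 is lost. In the ring, C6-C1 rises to a double bond and C2-C3 rises to a double bond, while C7-C2 drops to a single bond and C3-C1 drops to a single bond. The one changed group is the substituent on C1: a difluoromethyl group in the difluoromethyl member, a chlorine atom in the chloro member. On both sides it stands on C1, an atom whose ring bonds change, next to C6, the atom that parts from C8. C7, the new partner of C8, lies two bonds from C1 through C6.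

Lower means more negative or less positive, and a lower member is named only where the two differ by more than 1.0 kcal/mol; reactants and products keep the structures optimised at B3LYP-D3(BJ)/def2-SVP, at whichever level their energy is computed; the four reaction energies are electronic energies, computed for the gas phase; both reaction energies are defined alike: the difference between the reactant and the product, each at its lowest located minimum, with the left-hand side subtracted.

At B3LYP-D3(BJ)/def2-SVP, 1.0 kcal/mol is computed as the reaction energy of the difluoromethyl member, -1.4 kcal/mol as that of the chloro member, so that the chloro member lies 2.4 kcal/mol lower.

Taken at B3LYP-D3(BJ)/def2-TZVP, the reaction energy is -1.4 kcal/mol in the difluoromethyl member's case and -2.3 kcal/mol in the chloro member's; neither is named as the lower, since 0.9 kcal/mol is too close to call.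

On paper, the chloro member's reaction forwards and the difluoromethyl member's backwards add up to an exchange, whose energy is the chloro member's reaction energy less the difluoromethyl member's.

The shifts from B3LYP-D3(BJ)/def2-SVP to B3LYP-D3(BJ)/def2-TZVP are -2.4 kcal/mol (the difluoromethyl member) and -0.9 kcal/mol (the chloro member): the difference goes from -2.4 kcal/mol to -0.9 kcal/mol, a change of 1.5 kcal/mol.

In this class, where 155 pairs of 129 reactions are counted, the median shift of a reaction energy is 0.5 kcal/mol in size, the median change of a difference 0.2 kcal/mol; eight in ten differences change by 0.5 kcal/mol or less; a lower member can be named at B3LYP-D3(BJ)/def2-SVP in 78 pairs: at B3LYP-D3(BJ)/def2-TZVP the same member is lower in 73, the other in none, and the call is too close in 5; that count includes this pair.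

For one more pair from the class, the difference at B3LYP-D3(BJ)/def2-TZVP can be put equal to the one at B3LYP-D3(BJ)/def2-SVP, a rule that is off by 0.5 kcal/mol or less eight times out of ten; the ranking is kept in 73 of 78 ranked pairs; one reaction energy alone shifts by 0.5 kcal/mol in the median, at least double the 0.2 kcal/mol of a difference; the counts compare one setting with the other and give no verdict on either level.

Held against that rule, this pair's difference changes by 1.5 kcal/mol, outside the rule's 0.5 kcal/mol; the chloro member lies lower at B3LYP-D3(BJ)/def2-SVP, while at B3LYP-D3(BJ)/def2-TZVP no lower member can be named.

How often such an estimate holds was counted on some computed cases of the class; for further cases it may hold less often.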